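`C[C:2](C)=[N+:9](Cc1ccccc1)[BH3-:7]`

Two methyl groups sit on C2, and a benzyl group, a phenyl ring joined through a methylene carbon, sits on N9, in the step `C[C:2](C)=[N+:9](Cc1ccccc1)[BH3-:7]>>C[CH:2](C)[N:9](Cc1ccccc1)[BH2:7]`. The step drawn here, read from left to right, is a hydride shift from boron to carbon in the Lewis adduct of a borane and an imine. The step starts from the Lewis adduct of the borane and the imine, and the B-N bond stays; the saddle point and the path are computed here for that adduct alone, in the gas phase. In the reactant, C2 is doubly bonded to N9 and carries no hydrogen. N9 bears a formal positive charge and has three neighbours: C2, the methylene carbon of the benzyl group and B7. B7, directly adjacent, bears a formal negative charge and holds three hydrogens, among them H7. B7 and C2 are both bonded to N9, so H7 crosses between two neighbours of one nitrogen atom. As drawn, the bond B7-H7 breaks, the new bond H7-C2 forms, and C2-N9 drops to a single bond. In the product, C2 is a saturated carbon bearing the former H7 and its two methyl groups, which makes it the central carbon of an isopropyl group on N9; N9 carries no formal charge, and B7, likewise uncharged, has two hydrogens. Gas phase, electronic energies, barriers from the reactant at its lowest located minimum; the geometries come from B3LYP-D3(BJ)/def2-SVP. The barrier of this step: 27.0 kcal/mol at B3LYP/def2-SVP; 27.2 kcal/mol at B3LYP-D3(BJ)/def2-SVP; the move, +0.2 kcal/mol. The class's own record, 108 steps computed alike: a median move of 0.0 kcal/mol, eight of ten from -0.5 kcal/mol to +0.6 kcal/mol: this step lies inside that span. At 0.0 kcal/mol the class's median move adds little, so the allowance matters most; the barrier at B3LYP-D3(BJ)/def2-SVP of a next step computed alike is estimated by its barrier at B3LYP/def2-SVP with the class's median added, give or take 0.6 kcal/mol: in the class itself that held for eight of ten or more of the steps. The bare distance between this step's two barriers is 0.2 kcal/mol; the median puts the sum at 27.0 kcal/mol, a distance of 0.2 kcal/mol: within the allowance. This step belongs to the 108 steps counted.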